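`CC(=O)OC[CH2:9][C:6](=O)[N:2]=[N+:4]=[N-:8]>>CC(=O)OC[CH2:9][N:2]=[C:6]=O.[N:4]#[N:8]`

`CC(C)(C)O[CH2:9][C:6](=O)[N:2]=[N+:4]=[N-:8]>>CC(C)(C)O[CH2:9][N:2]=[C:6]=O.[N:4]#[N:8]`

One class holds both reactions shown: taken from left to right as drawn, either one is a Curtius rearrangement.

The single change between the two structures is the group on C9: the acetoxymethyl member carries an acetoxymethyl group there, and the tert-butoxy member a tert-butoxy group. In the acetoxymethyl member, this group is joined to C9 through its methylene carbon; in the tert-butoxy member, through its ether oxygen. The left-hand side of each reaction holds one molecule, an acyl azide, in which C9 is bonded to the carbonyl carbon C6 and C6 carries the azide chain N2, N4, N8. The right-hand side holds two molecules, an isocyanate and dinitrogen, the latter made up of N4 and N8. For both members, the right-hand side has one new bond, C9-N2, and two bonds of the left-hand side are gone, C9-C6 and N2-N4. C6-N2 rises to a double bond. N4-N8 is drawn double in the azide and triple in dinitrogen. The varied group stands on C9 on both sides, directly on an atom whose bonds change. Its carbon neighbour C6 on the left-hand side gives way to the nitrogen neighbour N2 on the right-hand side.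

A reaction energy is, for both members, the difference between the separate, relaxed molecules of the two sides, left-hand side subtracted from right-hand side; neither the kind of energy nor the medium changes: each number is an electronic reaction energy in the gas phase; lower means more negative or less positive, and a lower member is named only where the two differ by more than 1.0 kcal/mol; at neither level is a structure relaxed again: reactants and products stand as optimised at B3LYP-D3(BJ)/def2-SVP.

At M06-2X/def2-TZVP, -53.1 kcal/mol is computed as the reaction energy of the acetoxymethyl member, -57.1 kcal/mol as that of the tert-butoxy member, so that the tert-butoxy member lies 4.0 kcal/mol lower.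

At ωB97M-V/def2-TZVP the reaction energy of the acetoxymethyl member is -53.3 kcal/mol and that of the tert-butoxy member -57.6 kcal/mol; the two differ by 4.3 kcal/mol, with the tert-butoxy member the lower.

Run the tert-butoxy member's reaction forwards and the acetoxymethyl member's backwards, on paper: the energy of that exchange is the tert-butoxy member's reaction energy less the acetoxymethyl member's.

Putting ωB97M-V/def2-TZVP in place of M06-2X/def2-TZVP shifts the acetoxymethyl member's reaction energy by -0.2 kcal/mol and the tert-butoxy member's by -0.5 kcal/mol; the difference between the two changes by 0.3 kcal/mol, from -4.0 kcal/mol to -4.3 kcal/mol.

From 203 reactions of this class 297 pairs were formed and counted: a pair's difference changes by a median of 0.1 kcal/mol, against 0.2 kcal/mol for a reaction energy alone, both as sizes; in eight pairs out of ten the change is 0.3 kcal/mol or less; of 143 pairs with a lower member at M06-2X/def2-TZVP, that member is still the lower at ωB97M-V/def2-TZVP in 138, the other one in none, and the call is too close in 5; this pair was itself counted for the class.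

On a further pair from this class, estimate the difference at ωB97M-V/def2-TZVP by the one at M06-2X/def2-TZVP; eight times out of ten the two lie within 0.3 kcal/mol; the lower member stays the lower in 138 of 143 pairs that can be ranked; one reaction energy alone shifts by 0.2 kcal/mol in the median, at least double the 0.1 kcal/mol of a difference; whether either level is right in itself, these counts do not say.

This pair's own difference changes by 0.3 kcal/mol between the two settings, within the rule's 0.3 kcal/mol; at M06-2X/def2-TZVP as at ωB97M-V/def2-TZVP, the lower reaction energy belongs to the tert-butoxy member.

How often such an estimate holds was counted on some computed cases of the class; for further cases it may hold less often.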